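The question is how high the barrier is for the step `[NH:6]=[NH:5].CC(C)[CH:9]=[O:8]>>CC(C)[CH2:9][OH:8].[N:6]#[N:5]`, how long the changing bonds are at its transition state, and what that transition state looks like.

The forecaster could see the structures and the bonds that change, and the numbers of the calculation stayed hidden from it. As drawn, from left to right, this step is a transfer of two hydrogens from cis-diimide to a carbonyl group. Partner A is `[NH:6]=[NH:5]`, which bears H6, H5, N5 and N6, and partner B is `CC(C)[CH:9]=[O:8]`, which bears O8 and C9. On the left of the drawing, N6 and N5 are joined by a double bond, and each nitrogen carries one hydrogen: H6 sits on N6 and H5 on N5. In the other molecule, C9 and O8 are joined by a double bond, and C9 also carries an isopropyl group and one hydrogen. Two bonds form, H6-C9 and H5-O8, and two break, H6-N6 and N5-H5. On the right of the drawing, N6 and N5 are joined by a triple bond, and C9 and O8 by a single bond.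

From these structures the forecaster reasoned that the polarized carbon-oxygen bond would prefer an asynchronous path. The hydrogen going to oxygen should move early as a proton-like species, and the hydrogen going to carbon should arrive later as a hydride-like species. The forecaster thought that the isopropyl group would hinder the approach at C9 and slightly disfavor hydride delivery there. It reasoned that double transfers to a carbonyl group would be slower than those to alkenes, and it argued that the great exothermicity would still hold the barrier down. For the geometry, the transfer to oxygen should run in front, so N5-H5 should already be stretched well past its equilibrium length. The transfer to carbon should lag, so the forming H6-C9 bond should still be long. The forecaster judged that the exothermicity would pull the saddle toward the reactants and that the bond distances would already be developed. It concluded that the transition state would be central overall.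

Now to the calculation, energies first. Barriers are counted from the complex of the two partners; unless something else is named they are given in electronic energy, in the gas phase, at ωB97M-V/def2-TZVP//B3LYP-D3(BJ)/def2-SVP. Between its two ends the step comes with a -68.0 kcal/mol reaction energy in electronic energy between the minima at the two ends of the path at ωB97M-V/def2-TZVP//B3LYP-D3(BJ)/def2-SVP in the gas phase. For the climb from the complex, the calculation gives a barrier of 5.9 kcal/mol in electronic energy above the complex of the two partners at ωB97M-V/def2-TZVP//B3LYP-D3(BJ)/def2-SVP in the gas phase. The blind forecast of 26.0 kcal/mol for the barrier in electronic energy above the complex of the two partners at ωB97M-V/def2-TZVP//B3LYP-D3(BJ)/def2-SVP in the gas phase lies 20.1 kcal/mol over the calculated value.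

Next is the energy spent on deforming the two partners. The electronic distortion energy of partner A at B3LYP-D3(BJ)/def2-SVP in the gas phase, 7.6 kcal/mol, and that of partner B, 6.6 kcal/mol, are about the same. Their contact at the saddle point brings an electronic interaction energy of -19.9 kcal/mol between the two distorted partners at the transition state at B3LYP-D3(BJ)/def2-SVP in the gas phase. The frontier orbitals of partner A are the HOMO of partner A at -6.6 eV at B3LYP-D3(BJ)/def2-SVP and the LUMO of partner A at -1.5 eV at B3LYP-D3(BJ)/def2-SVP. Those of partner B are the HOMO of partner B at -6.9 eV at B3LYP-D3(BJ)/def2-SVP and the LUMO of partner B at -0.7 eV at B3LYP-D3(BJ)/def2-SVP. Across the pair, the gap from the HOMO of partner B to the LUMO of partner A at B3LYP-D3(BJ)/def2-SVP, 5.4 eV, is smaller than the gap from the HOMO of partner A to the LUMO of partner B at B3LYP-D3(BJ)/def2-SVP, 5.9 eV.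

By bond order is meant the Wiberg bond order in the IAO basis, by charge the IAO charge, at B3LYP-D3(BJ)/def2-SVP. Charge passes between the molecules on the way to the saddle point: partner A has given up 0.16 e of charge at the transition state, and partner B has taken up 0.16 e of charge at the transition state.

The geometry comes next, starting with the bond that forms at carbon. The optimised structures have H6-C9 measuring 1.11 Å at the product end of the path and H6-C9 measuring 1.61 Å at the transition state. The forecast of 1.45 Å for H6-C9 is 0.16 Å shorter than the calculated value. On the nitrogen side, the structures have N5-H5 measuring 1.06 Å at the reactant end of the path and N5-H5 measuring 1.13 Å at the transition state. The forecast of 1.30 Å for N5-H5 is 0.17 Å longer than the calculated value. The second nitrogen side bond shows H6-N6 measuring 1.07 Å at the reactant end of the path and H6-N6 measuring 1.15 Å at the transition state. The bond that forms at oxygen shows H5-O8 measuring 0.97 Å at the product end of the path and H5-O8 measuring 1.44 Å at the transition state.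

What do the bond orders at the saddle point say? The bond order of H6-C9 at the transition state, 0.21, and that of H5-O8, 0.23, are about the same, and the bond order of H6-N6 at the transition state, 0.69, and that of N5-H5, 0.67, are about the same. Of the two bonds between the heavy atoms, the calculation has a bond order of 2.20 for N6-N5 at the transition state and a bond order of 1.54 for C9-O8.

How do the changes run along the path? Along the path H5-O8 and H6-C9 change together, and along the path N5-H5 and H6-N6 change together. Along the path the bonds change in one stage.

How far have the bonds come at the saddle point? On average the four forming and breaking bonds stand at 19% of their change in bond order at the transition state. H6-C9, H5-O8, H6-N6 and N5-H5 are about equally far along at the transition state. The forecast of an asynchronous path, with the transfer to oxygen running in front, therefore does not hold. Concerning the place of the saddle point on the path, the blind forecast that the transition state would be central does not hold: this is an early transition state.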